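How high a barrier stands between the two structures of this step? `c1c([c:1]c(cc1O)OC[CH:9]=[CH2:8])[C@H]1SCC(=O)N1c1ccc(O)cc1>>c1(cc2[c:1]([C@@H:9]([CH2:8])CO2)c([C@@H]2N(c3ccc(cc3)O)C(=O)CS2)c1)O` The drawing shows an attack of an aryl radical on an allyl group that makes a five-membered ring. In the reactant, C1 is a carbon of a benzene ring, drawn with an unpaired electron and carrying no hydrogen. One ring neighbour of C1 bears the oxygen of the allyl ether. The other bears the five-membered ring that holds sulfur and nitrogen. A hydroxyl group stands elsewhere on the same benzene ring. In the allyl group, C9 is the inner alkene carbon, joined to the methylene on oxygen, and C8 is the terminal methylene. The drawn change is compact: C9-C1 forms, and C8-C9 becomes single. The new ring holds C1, C9, the methylene, the oxygen and the benzene carbon bearing that oxygen. In the product, the unpaired electron is drawn on C8, which lies outside this ring, and C9 is a stereocentre.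

How close do C9 and C1 stand at the saddle point, and what has become of the alkene bond there? The optimised structure has C9-C1 of length 2.35 Å in the transition state and a C8-C9 distance of 1.34 Å in the transition structure. For comparison, the computation yields C8-C9 of length 1.32 Å at the reactant end of the path and a C8-C9 distance of 1.48 Å at the product end. The new bond in the product shows C9-C1 at 1.52 Å at the product end of the path.

Now the energies: barriers start from the path's first minimum, in gas-phase electronic energy. The structures and energies come from OrbMol v2, a neural network potential. The climb comes out as a barrier that comes to 2.4 kcal/mol. And where does the step finish? The calculation places it at a reaction energy that comes to -34.5 kcal/mol from the first minimum to the last. A single starting conformer lies behind the barrier. The potential was built to copy ωB97M-V/def2-TZVPD.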